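`CCC[C:2]#[N+:3][S-:4].CO[CH:6]=[CH2:7]>>CCC[C:2]1=[N:3][S:4][C@@H:6](OC)[CH2:7]1`

`CCC[C:2]#[N+:3][S-:4].CS[CH:6]=[CH2:7]>>CCC[C:2]1=[N:3][S:4][C@H:6](SC)[CH2:7]1`

Each of the two reactions drawn here, read from left to right, is a 1,3-dipolar cycloaddition of a nitrile sulfide to an alkene.

Same in the methoxy member and the methylthio member: the nitrile sulfide. A propyl chain sits on C2, C2 is triple-bonded to N3, and N3 carries S4, with a formal plus on N3 and a formal minus on S4. Also the same: the alkene's skeleton, a terminal methylene C7 double-bonded to C6, with one hydrogen on C6. Bond changes as drawn, for both members: C2-C7 forms and S4-C6 forms. C7-C6 drops to a single bond. C2-N3, triple on the left, is a double bond on the right. Nothing breaks outright, and the formal charges are gone in the product. The one change is the group on C6: a methoxy group in the methoxy member, a methylthio group in the methylthio member. It is attached directly to C6, through its oxygen in one member and its sulfur in the other, and C6 takes one of the two new bonds, so the group sits right on a reacting atom. Products: a five-membered ring of three carbons, one nitrogen and one sulfur, with a carbon-nitrogen double bond in it. The propyl chain stays on the carbon of that double bond. The ring carbon bonded to the ring sulfur bears one hydrogen and the varied group.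

One set of geometries, from B3LYP-D3(BJ)/def2-SVP, serves both levels; at 1.0 kcal/mol or less a gap counts as too close to call; the numbers compared are electronic energies in the gas phase; the zero of both barriers is the separated molecules.

At M06-2X/def2-TZVP, the methoxy member has a barrier of 10.1 kcal/mol and the methylthio member one of 8.0 kcal/mol: the methylthio member has the lower barrier, by 2.1 kcal/mol.

For the methoxy member the barrier at ωB97M-V/def2-TZVP is 8.8 kcal/mol, for the methylthio member it is 7.3 kcal/mol; between the two lies a gap of 1.5 kcal/mol, the methylthio member being the lower.

Going from M06-2X/def2-TZVP to ωB97M-V/def2-TZVP, the barrier of the methoxy member moves by -1.3 kcal/mol, that of the methylthio member by -0.7 kcal/mol; the gap between the two, counted as the methylthio member's barrier less the methoxy member's, changes from -2.1 kcal/mol to -1.5 kcal/mol, by 0.6 kcal/mol.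

With 1,039 pairs of 586 reactions of this class counted, the same change of level moves a barrier by 1.3 kcal/mol in the median and a pair's gap by 0.3 kcal/mol, sizes without sign; eight of ten gaps move by 0.5 kcal/mol or less; where the gap is called at M06-2X/def2-TZVP, in 696 pairs, the order holds at ωB97M-V/def2-TZVP in 641, turns in none and is too close to call in 55; this pair is among those counted.

When a further pair of the class is taken up, take the gap at M06-2X/def2-TZVP as the estimate of the gap at ωB97M-V/def2-TZVP, usually to within 0.5 kcal/mol; a barrier by itself moves by 1.3 kcal/mol in the median, at least twice as far as a gap (0.3 kcal/mol); these numbers are on the change of level alone, not on how true either level is.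

With 0.6 kcal/mol, the move of this pair's gap lies beyond the allowance of 0.5 kcal/mol; the pair's order holds: the methylthio member has the lower barrier at M06-2X/def2-TZVP and at ωB97M-V/def2-TZVP.

How often such an estimate holds was counted on some computed cases of the class; for further cases it may hold less often.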